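`N#CC[N:5]=[N+:9]=[N-:6].CO/[CH:1]=[CH:8]/C`

First thought on seeing the structures: the forecaster pictured one ring closure over one transition state. The forecaster reasoned that the oxygen of the alkene would push density onto C8. It reasoned that the cyanomethyl group would pull down the empty orbitals of the azide. The filled orbital of the alkene and the empty orbital of the azide should then be the pair that counts. The forecaster judged this regiochemical pairing to be the weaker of the two possible ones, since the terminal nitrogen would usually go for the other alkene carbon. The barrier should then sit somewhat above that of a well-paired case. On the lengths, the forecaster argued that the methoxy group would stabilise positive character at C1, that N6 would carry the most negative character, and that C8 would reach toward N5. It expected unequal forming bonds, with N5-C8 the shorter one and N6-C1 the longer one. The forecaster thought that both bonds would still be long and the alkene only partly pyramidalised. The transition state should therefore be central on the path.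

Now what is on the page, so I can find it again. The whole step is `N#CC[N:5]=[N+:9]=[N-:6].CO/[CH:1]=[CH:8]/C>>CO[C@H:1]1[N:6]=[N:9][N:5](CC#N)[C@@H:8]1C`. To fix the names: partner A is `N#CC[N:5]=[N+:9]=[N-:6]`, which bears N5, N6 and N9, and partner B is `C/[CH:8]=[CH:1]/OC`, which bears C1 and C8. The azide chain runs N5, N9, N6, and N5 bears the cyanomethyl group. C1 bears the methoxy group and C8 the methyl group. N5-C8 forms and N6-C1 forms, so the product `CO[C@H:1]1[N:6]=[N:9][N:5](CC#N)[C@@H:8]1C` holds a ring made of C1, N6, N9, N5 and C8. At the saddle point the reacting atoms form a ring of five atoms.

Geometry comes next. The optimised saddle point has N5-C8 at 2.17 Å at the transition state. On that length: the forecast of 2.20 Å for N5-C8 is 0.03 Å longer than the calculated value and counts as a hit. The other contact comes out as N6-C1 at 2.19 Å. The forecast of 2.30 Å for N6-C1 is 0.11 Å longer than the calculated value and counts as a hit. Side by side, N5-C8 at the transition state, 2.17 Å, and N6-C1, 2.19 Å, are about the same. For reference, the finished ring has N5-C8 at 1.46 Å at the product end of the path and N6-C1 at 1.49 Å.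

How far along are the bonds? A note on terms: by bond order is meant the Wiberg bond order in the IAO basis, by charge the IAO charge, at B3LYP-D3(BJ)/def2-SVP. The new contacts show an N5-C8 bond order of 0.31 at the transition state and an N6-C1 bond order of 0.33. The bonds already present stand at an N5-N9 bond order of 1.38, an N9-N6 bond order of 2.07 and a C8-C1 bond order of 1.47. In terms of progress, on average the two forming bonds stand at 33% of their change in bond order. As for the course of the path, along the path the bonds change in one stage, and along the path N6-C1 and N5-C8 change together. Where the saddle point sits: the blind forecast that the transition state would be central does not hold: the saddle point is early.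

Orbitals and charge flow, for my own bookkeeping. In the calculation, the gap from the HOMO of partner A to the LUMO of partner B at B3LYP-D3(BJ)/def2-SVP, 8.8 eV, is larger than the gap from the HOMO of partner B to the LUMO of partner A at B3LYP-D3(BJ)/def2-SVP, 4.3 eV. At the saddle point partner B has given up 0.17 e of charge at the transition state. On single atoms, the computed values are C8 with a charge of -0.19 e at the reactant end of the path and C8 with a charge of -0.10 e at the transition state.

Energies. The convention: what follows is enthalpy at ωB97M-V/def2-TZVP on geometries from B3LYP-D3(BJ)/def2-SVP in the gas phase wherever nothing else is named, with each barrier counted from the complex of the two partners. The ring closure comes with a -28.0 kcal/mol reaction energy in enthalpy between the minima at the two ends of the path at ωB97M-V/def2-TZVP//B3LYP-D3(BJ)/def2-SVP in the gas phase. Other functionals on the same geometries give a barrier of 18.0 kcal/mol in enthalpy above the complex of the two partners at B3LYP-D3(BJ)/def2-SVP in the gas phase and a barrier of 21.7 kcal/mol in enthalpy above the complex of the two partners at M06-2X/6-31G(d)//B3LYP-D3(BJ)/def2-SVP in the gas phase. The number I will quote is a barrier of 23.3 kcal/mol in enthalpy above the complex of the two partners at ωB97M-V/def2-TZVP//B3LYP-D3(BJ)/def2-SVP in the gas phase. Against that value, the blind forecast of 21.0 kcal/mol for the barrier in enthalpy above the complex of the two partners at ωB97M-V/def2-TZVP//B3LYP-D3(BJ)/def2-SVP in the gas phase lies 2.3 kcal/mol under the calculated value.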